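How far can the median of a class of reactions stand in for the barrier of one of its members? The question is taken up here for one rearrangement, and the structures come before the numbers.

The reactant is `C=[N:2][C:6](N)(O)[CH2:5][OH:8]`, the product `C=[N:2][CH2:5][C:6](N)(O)[OH:8]`. In the reactant, C6 carries the imine nitrogen N2, an amino group, a hydroxyl group and the methylene carbon C5, and C5 carries the hydroxyl oxygen O8. In the product N2 sits on C5 and O8 sits on C6. The two substituents have changed places across the bond that joins C5 and C6. Read off the drawings, C5-N2 forms and C6-O8 forms, while C5-O8 breaks and C6-N2 breaks. The reacting atoms N2, C5, C6 and O8 make up a ring of four atoms at the transition state.

To which set of reactions does this exchange belong, and over what are its statistics counted? What makes these reactions one class: C5-N2 and C6-O8 form, and C5-O8 and C6-N2 break; one reactant molecule; the RGD1 data set, computed anew at B3LYP-D3(BJ)/def2-SVP. Nothing else is shared by rule. The numbers of the class are counted over the 52 reactions of this class from the RGD1 data set that we have computed anew, each with a path of our own that joins its two ends.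

What range of geometries do those saddle points span? For the two forming bonds the statistics include a 90th-percentile C5-N2 length of 2.26 Å at the transition states of the class and a 10th-percentile C6-O8 length of 1.78 Å. For the two breaking bonds they include a 90th-percentile C5-O8 length of 2.44 Å and a 10th-percentile C6-N2 length of 1.59 Å.

What does the card propose for the present reaction, bond by bond, and what does the optimised saddle point have? The geometry located for this reaction has C5-N2 at 2.09 Å and C6-O8 at 2.11 Å and C5-O8 at 1.82 Å and C6-N2 at 2.41 Å at the transition state. For the new bond to nitrogen, the class card's estimate of 1.69 Å for C5-N2 at the transition state, made without this reaction, came out 0.40 Å too short. For the new bond to oxygen, the class card's estimate of 2.27 Å for C6-O8 at the transition state, made without this reaction, came out 0.16 Å too long. Turning to the bond that oxygen gives up, the class card's estimate of 2.32 Å for C5-O8 at the transition state, made without this reaction, came out 0.50 Å too long. For the bond that nitrogen gives up, the class card's estimate of 1.68 Å for C6-N2 at the transition state, made without this reaction, came out 0.73 Å too short. Oxygen stands between two carbons in the ring, and C5-O8 at the transition state, 1.82 Å, is shorter than C6-O8, 2.11 Å.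

Lengths alone do not say how far a bond has changed. For that purpose, bond orders are Wiberg bond orders in the IAO basis, at B3LYP-D3(BJ)/def2-SVP. Which of the two breaking bonds has gone further? On this scale, at the transition state, C5-O8 is less advanced than C6-N2. How do the breaking bonds stand against the forming ones? Around N2, C6-N2 is further along than C5-N2 at the transition state; around O8, C5-O8 is further along than C6-O8 at the transition state. As to the place of the saddle point on the path, the transition state is central.

Only now do the energies enter, and a convention is needed: barriers are counted from the minimum at the reactant end of the path; unless something else is named they are given in electronic energy, in the gas phase, at ωB97M-V/def2-TZVP//B3LYP-D3(BJ)/def2-SVP. The anchor offered by the card is a median barrier of the class of 80.5 kcal/mol in electronic energy above the minimum at the reactant end of the path. It is a median, a statistic of the set, and it is not this reaction's barrier. How does it serve once this reaction is withheld from the count? In that test, the class card's estimate of 80.3 kcal/mol for the barrier in electronic energy above the minimum at the reactant end of the path at ωB97M-V/def2-TZVP//B3LYP-D3(BJ)/def2-SVP in the gas phase, made without this reaction, came out 7.2 kcal/mol too low. How reliable is the procedure over the whole set? The same test, repeated through the set, yields a mean absolute error of 4.8 kcal/mol for the card's own estimate of the barrier in electronic energy (the median of the other members), each member left out in turn, and for 31% of the members the left-out estimate lies within two kcal/mol of the calculated barrier. For the reaction itself, the computed path has a barrier of 87.5 kcal/mol in electronic energy above the minimum at the reactant end of the path at ωB97M-V/def2-TZVP//B3LYP-D3(BJ)/def2-SVP in the gas phase. Between its ends lies a reaction energy of -9.1 kcal/mol in electronic energy between the minima at the two ends of the path at ωB97M-V/def2-TZVP//B3LYP-D3(BJ)/def2-SVP in the gas phase.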